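On seeing `[CH3:7][C:9](O)([OH:1])C(C)(N)[CH:3]=[O:8]` beside `[CH3:7][CH:3]([OH:8])C(C)(N)[C:9](=[O:1])O`, the forecaster thought of a methyl shift coupled to a proton transfer. The drawn structures show what has to happen. The methyl carbon C7 sits on C9, the carbon that carries two hydroxyl groups, and the aldehyde carbon C3 hangs on the neighbouring quaternary carbon, which also bears the amino group. C7-C9 breaks and C3-C7 forms, so the methyl group changes its carbon. O1-H1 breaks and O8-H1 forms, so the hydroxyl proton passes to the aldehyde oxygen. C9-O1 rises to a double bond and C3-O8 drops to a single bond. A carboxylic acid and a secondary alcohol stand where the diol carbon and the aldehyde stood.

The forecaster reasoned that the migration itself would be the hard part. It pictured C7 passing through a bridging arrangement, partly bonded to both C3 and C9. The forecaster argued that a methyl group has a directional orbital and no spare electrons to ease such bridging, so that a shift of this kind should be costly in a neutral molecule. The proton transfer was expected to help, since it should build carbonyl character at C9 while the methyl group departs. The forecaster judged that this help would leave a demanding activation energy for a neutral intramolecular event without a surrounding medium. The quaternary carbon was thought to serve as a tether only. As to geometry, the methyl group should be bridged about symmetrically, and the forecaster inferred a stretched C7-C9 distance from that. The proton should stand about midway between its two oxygens, and the forecaster inferred a lengthened O1-H1 bond from that. With breaking and forming in balance, the forecaster concluded that the transition state would be central.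

The optimised saddle point joins the reacting atoms in a ring of six atoms and has a single imaginary frequency of 690i cm-1. The methyl carbon comes up for inspection at its old bond, which starts with C7-C9 measuring 1.53 Å at the reactant end of the path. The saddle point has C7-C9 measuring 2.23 Å at the transition state. On this distance, the forecast of 2.05 Å for C7-C9 came out 0.18 Å too short. On the other side of the migrating group stands C3-C7 measuring 2.18 Å.

The proton is the next question. Its bond to the hydroxyl oxygen begins with O1-H1 measuring 0.97 Å at the reactant end of the path, and the saddle-point geometry shows O1-H1 measuring 1.07 Å at the transition state. The forecast of 1.25 Å for O1-H1 came out 0.18 Å too long. Toward the aldehyde oxygen the same geometry has O8-H1 measuring 1.44 Å. In the vibration that carries the system over the top, O8-H1 makes up 51% of the stretching of the four forming and breaking bonds in the imaginary mode.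

How high does this arrangement lie? A convention is needed for that: unless something else is named, an energy here is an electronic energy at B3LYP-D3(BJ)/def2-SVP in the gas phase, and a barrier is counted from the minimum at the reactant end of the path. The climb to the six-atom ring is a barrier in electronic energy above the minimum at the reactant end of the path at B3LYP-D3(BJ)/def2-SVP in the gas phase that comes to 54.6 kcal/mol. For the height, the blind forecast of 45.0 kcal/mol for the barrier in electronic energy above the minimum at the reactant end of the path at B3LYP-D3(BJ)/def2-SVP in the gas phase came out 9.6 kcal/mol too low. Across the whole step the calculation gives a -19.2 kcal/mol reaction energy in electronic energy between the minima at the two ends of the path at B3LYP-D3(BJ)/def2-SVP in the gas phase.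

What remains is how far each bond has come at the top, and here by bond order is meant the Wiberg bond order in the IAO basis, by charge the IAO charge. For the departing methyl group, C7-C9 stands at 64% of its change in bond order at the transition state, and for its new attachment, C3-C7 stands at 38% of its change in bond order. For the proton, O1-H1 stands at 28% of its change in bond order, and O8-H1 stands at 27% of its change in bond order. Over the whole set, the four forming and breaking bonds have made 39% of their change in bond order on average. Regarding the place of the saddle point on the path, the blind forecast that the transition state would be central does not hold: the transition state is early.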